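All the forecaster had in front of it were the drawn structures, the bonds that change, the level, the medium and the question. It had no number from the calculation: no length, no charge and no energy. Read it the way one reads a scheme before planning a reaction, starting from the drawing. The step as drawn is `COC(=O)C[N+:2](=[CH2:4])[O-:3].FC(F)(F)C(F)(F)[CH:5]=[CH2:6]>>COC(=O)C[N:2]1[CH2:4][C@@H:5](C(F)(F)C(F)(F)F)[CH2:6][O:3]1`.

As drawn, from left to right, this step is a 1,3-dipolar cycloaddition of a nitrone to an alkene. Partner A is `[CH2:4]=[N+:2]([O-:3])CC(=O)OC`, which bears N2, O3 and C4, and partner B is `[CH2:6]=[CH:5]C(F)(F)C(F)(F)F`, which bears C5 and C6.

Start with the atoms. In partner A, N2 carries the formal positive charge, O3 the formal negative charge, and C4 is a bare methylene end. The side chain on N2 is a methylene joined to a methyl ester, and it plays no drawn part in the bond changes. In partner B, C5 carries the pentafluoroethyl group and C6 is the terminal methylene end. Two bonds form, C4-C5 and O3-C6, so a five-membered ring closes through N2, C4, C5, C6 and O3. C4-N2 drops to a single bond, and so does C5-C6.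

The forecaster reasoned that the pentafluoroethyl group on C5 would make the alkene electron-poor. It reasoned that the frontier orbital gap would be moderate, with no aryl or ester group on the nitrone carbon. It expected the two new bonds to form unevenly on that account. The forecaster argued that C4-C5 would have the better orbital overlap with the alkene. It expected that bond to be the shorter and more developed one at the transition state, and it expected O3-C6 to trail and stay long. Both forming bonds should still be stretched relative to the product. The forecaster pictured a transition state sitting roughly midway along the path. The forecaster thought the fluorinated group would weaken the alkene pi bond somewhat and help hold down the barrier above the complex of the two partners.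

That leaves three things to look up: how long the two contacts are, how far along the top of the climb sits, and how high it is. Take them in that order. The path treated here is the exo one, with the reacting atoms in a ring of five at the transition state.

As a yardstick, the calculated product has a C4-C5 distance of 1.55 Å at the product end of the path and an O3-C6 distance of 1.44 Å. The optimised transition state has a C4-C5 distance of 2.25 Å at the transition state. The forecast of 2.15 Å for C4-C5 is 0.10 Å shorter than the calculated value and counts as a hit. On the oxygen side of the ring, the same structure has an O3-C6 distance of 2.06 Å. The forecast of 2.35 Å for O3-C6 is 0.29 Å longer than the calculated value. The guess that C4-C5 would be the shorter of the two forming bonds does not hold.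

Next comes how much bonding each contact carries. By bond order is meant the Wiberg bond order in the IAO basis, by charge the IAO charge, at B3LYP-D3(BJ)/def2-SVP. The two forming bonds show a C4-C5 bond order of 0.34 at the transition state and an O3-C6 bond order of 0.38. The bonds already present in the partners stand at a C4-N2 bond order of 1.41, a C5-C6 bond order of 1.52 and an N2-O3 bond order of 1.21. For the forming bonds, C4-C5 has made 36% of its change in bond order, and O3-C6 has made 39% of its change in bond order. On average the two forming bonds stand at 37% of their change in bond order. The blind forecast that the transition state would be central does not hold: this is an early transition state. At the transition state, O3-C6 and C4-C5 are about equally far along. The path runs in one stage, and along the path O3-C6 and C4-C5 change together.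

Now the electrons. Between the two partners, the gap from the HOMO of partner A to the LUMO of partner B at B3LYP-D3(BJ)/def2-SVP, 5.3 eV, is smaller than the gap from the HOMO of partner B to the LUMO of partner A at B3LYP-D3(BJ)/def2-SVP, 7.5 eV. Partner A has given up 0.07 e of charge at the transition state, and partner B has taken up 0.07 e of charge at the transition state.

That leaves the energies. Here the level is ωB97M-V/def2-TZVP//B3LYP-D3(BJ)/def2-SVP in the gas phase, energies are told in electronic energy with zero-point energy and a barrier is measured from the complex of the two partners, save where something else is named. The whole step has a reaction energy that comes to -28.3 kcal/mol in electronic energy with zero-point energy between the minima at the two ends of the path at ωB97M-V/def2-TZVP//B3LYP-D3(BJ)/def2-SVP in the gas phase. Two checks on the medium count from a different starting point. At B3LYP-D3(BJ)/def2-SVP, in electronic energy, the SMD (solvation model based on density) continuum model of toluene in place of the gas phase raises the barrier, counted from the separated molecules, by 1.7 kcal/mol. At B3LYP-D3(BJ)/def2-SVP, in electronic energy, the SMD (solvation model based on density) continuum model of acetonitrile in place of the gas phase raises the barrier, counted from the separated molecules, by 2.9 kcal/mol.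

The main question is the height of the climb from the complex of the two partners. On the geometries optimised at B3LYP-D3(BJ)/def2-SVP, the saddle point's and those of the minima on both sides, the barrier in electronic energy with zero-point energy above the complex of the two partners in the gas phase comes to 10.0 kcal/mol at B3LYP-D3(BJ)/def2-SVP, 9.6 kcal/mol at B3LYP-D3(BJ)/6-31G(d), 13.9 kcal/mol at M06-2X/def2-TZVP, 15.2 kcal/mol at ωB97X-D/def2-TZVP and 13.6 kcal/mol at ωB97M-V/def2-TZVP. The blind forecast of 15.5 kcal/mol for the barrier in electronic energy with zero-point energy above the complex of the two partners at ωB97M-V/def2-TZVP//B3LYP-D3(BJ)/def2-SVP in the gas phase lies 1.9 kcal/mol over the calculated value and counts as a hit.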